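What sits at the reacting atoms in `C/[CH:5]=[CH:1]/[CH-:3][N+:8]#[C:7]c1ccc(Br)cc1>>C[C@@H:5]1[CH:1]=[CH:3][N:8]=[C:7]1c1ccc(Br)cc1`? On C5 you find a methyl group, and on C7 a para-bromophenyl ring. The step drawn here, read from left to right, is a 1,5-electrocyclisation of a C-vinyl nitrile ylide.

Start with the left side: what is the reactant? It is an open chain. The methyl-bearing C5 is double-bonded to C1, and C1 is single-bonded to C3, which carries one hydrogen and the formal negative charge. C3 is bonded to N8, which carries the formal positive charge, and a triple bond joins that nitrogen to C7.

And the right side? The product is a five-membered ring with one nitrogen atom, and it carries no formal charges. Which bond is new? C7-C5 forms and closes the ring. C1-C5 drops to a single bond, and C3-C1 rises to a double bond. The carbon-nitrogen triple bond of the reactant appears as a double bond in the product. No bond breaks. What does C5 carry on the right? You see its methyl group, one hydrogen, C1 and C7, and the drawing gives this carbon a defined configuration. C7 has three neighbours on the product side: N8, C5 and the bromophenyl ring.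

Each reaction energy is taken between the reactant and the product, each at its lowest located minimum; both levels are run on one set of geometries, from B3LYP-D3(BJ)/def2-SVP; all energies are electronic energies in the gas phase. This step's reaction energy is -44.8 kcal/mol at M06-2X/def2-TZVP and -48.5 kcal/mol at ωB97M-V/def2-TZVP; that is a shift of -3.7 kcal/mol. Over 145 counted steps of this class, the median shift is -3.9 kcal/mol and eight of ten fall between -4.3 kcal/mol and -3.1 kcal/mol; this step is among those counted and lies inside that span. Given a further step of the class, take 3.9 kcal/mol off its reaction energy at M06-2X/def2-TZVP to estimate the one at ωB97M-V/def2-TZVP; 0.8 kcal/mol is the margin, as far as that span reaches from the median; the margin tells how well the one level can stand in for the other in this class, not how accurate either is. This step by the rule: -44.8 kcal/mol less 3.9 kcal/mol comes to -48.7 kcal/mol; at ωB97M-V/def2-TZVP the calculation gives -48.5 kcal/mol, a gap of 0.2 kcal/mol, inside the margin; taken over unchanged, the value at M06-2X/def2-TZVP would lie 3.7 kcal/mol from the one at ωB97M-V/def2-TZVP.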